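Student: For `C[C:6](=[CH2:8])[CH2:1][S@@:2](C)=[N:4]C(=O)c1cc(F)cc(F)c1>>C[C:6]([CH2:8][N:4](C(=O)c1cc(F)cc(F)c1)[S:2]C)=[CH2:1]`, what is the barrier in two kinds of calculation, and what do I allow for on a next step of this kind?

Tutor: The bond to make is C8-N4, and the bond to break is C1-S2. As drawn, from left to right, this step is a [2,3] rearrangement of an allyl sulfilimine to an N-allyl sulfenamide. Start with the reactant, `[CH2:8]=[C:6](C)[CH2:1][S@@:2](C)=[N:4]C(=O)c1cc(F)cc(F)c1`. S2 carries a methyl group, C1 and N4, and it is drawn as a stereocentre. C1 is a methylene carbon that links S2 to C6. C6 bears a methyl group and is drawn double to C8, a terminal methylene carbon. N4 bears a benzoyl group, and the benzene ring of that group has two fluorine atoms, each meta to the carbonyl carbon. The link between sulfur and nitrogen is drawn double here. C8 is the carbon that takes up N4, and C1 is the carbon that gives up S2. Between these two ends, C8-C6 drops to a single bond and C6-C1 rises to a double bond. In the product, `[CH2:1]=[C:6](C)[CH2:8][N:4]([S:2]C)C(=O)c1cc(F)cc(F)c1`, N4 bears C8, S2 and the benzoyl group, and its link to sulfur is drawn single. S2 now bears only N4 and its methyl group, with no stereocentre drawn there. C1 is the new terminal methylene carbon of the double bond, and C8 is a methylene carbon between N4 and C6.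

Electronic energies in the gas phase, barriers from the reactant at its lowest located minimum; both levels on geometries from B3LYP-D3(BJ)/def2-SVP. From B3LYP-D3(BJ)/def2-SVP to B3LYP-D3(BJ)/def2-TZVP this step's barrier goes from 15.0 kcal/mol to 18.8 kcal/mol: by +3.8 kcal/mol. Its class, 70 steps computed alike, has a median of +3.6 kcal/mol for that change, with eight of ten from +2.7 kcal/mol to +4.5 kcal/mol: this step lies inside that span. The class's median added to the barrier at B3LYP-D3(BJ)/def2-SVP estimates the barrier at B3LYP-D3(BJ)/def2-TZVP for a next step computed alike, 0.9 kcal/mol being the allowance: in the class itself that held for eight of ten or more of the steps. Taken as it is, this step's barrier at B3LYP-D3(BJ)/def2-SVP misses the one at B3LYP-D3(BJ)/def2-TZVP by 3.8 kcal/mol; adding the median gives 18.6 kcal/mol and leaves 0.2 kcal/mol: within the allowance. This step is itself among the 70 steps counted. With the geometries unchanged, a better level, ωB97M-V/def2-TZVP, gives this step a barrier of 26.0 kcal/mol.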